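The forecaster's first thought, I gather, was of a ring closure. Let me set the structures down and follow it. The open form is `C/[C:7](O)=[C:8](/O)[N:6]=[O:9]`. The closed form is `C[C:7]1(O)[O:9][N:6]=[C:8]1O`. I read the chain off the drawing: C7, C8, N6, O9. C7 carries a methyl group and a hydroxyl group. C8 carries a hydroxyl group and the nitroso nitrogen N6. O9 is the terminal oxygen of the nitroso group.

What must happen? C7-O9 forms. That closes a four-membered ring in the product. C8-C7 drops to a single bond. C8-N6 rises to a double bond. N6-O9 drops to a single bond. One new bond, three shifted orders. I commit to that much.

Now the forecaster's reasoning. The forecaster pictured the chain twisting out of its flat, conjugated arrangement as the ends come round. It reasoned that the conjugation between the enol and the nitroso group would be given up on the way. The forecaster judged the small ring with its nitrogen-oxygen single bond to be a costly thing to build. It thought the hydroxyl group on C7 would make that carbon a poor acceptor for the incoming oxygen. It thought O9 would be a weak nucleophile while still tied into the nitroso double bond. The hydroxyl group on C8 was expected to help only a little. From all this the forecaster concluded that the climb should be steep.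

On geometry, the forecaster argued that the small ring would keep C7 and O9 close from the start. The gap at the saddle point should therefore be short, with C7 expected to be pyramidal already. The forecaster inferred that the conjugation would have to be paid for ahead of any return from the new bond. It expected a saddle point lying toward the product side.

Now the calculation. I begin with geometry. The reacting atoms form a ring of four at the saddle point, which carries a single imaginary frequency of 328i cm-1. The optimised saddle point has C7-O9 measuring 2.12 Å at the transition state. On this distance: the forecast of 1.90 Å for C7-O9 came out 0.22 Å too short. For reference, the closed ring shows C7-O9 measuring 1.46 Å at the product end of the path.

Next, how far has the bonding come? A convention is needed: charges are IAO charges and bond orders are Wiberg bond orders in the IAO basis, at B3LYP-D3(BJ)/def2-SVP. I find a C7-O9 bond order of 0.40 at the transition state, and C7-O9 stands at 37% of its change in bond order. The other three bonds show a C8-C7 bond order of 1.11, a C8-N6 bond order of 1.54 and an N6-O9 bond order of 1.31. Where does that place the saddle point along the path? The blind forecast that the transition state would be late does not hold: this is an early transition state.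

The energy is what remains. Again a convention: barriers are counted from the minimum at the reactant end of the path; unless something else is named they are given in electronic energy, in the gas phase, at M06-2X/def2-TZVP//B3LYP-D3(BJ)/def2-SVP. The closure costs a 28.6 kcal/mol barrier in electronic energy above the minimum at the reactant end of the path at M06-2X/def2-TZVP//B3LYP-D3(BJ)/def2-SVP in the gas phase. As for that height, the blind forecast of 35.0 kcal/mol for the barrier in electronic energy above the minimum at the reactant end of the path at M06-2X/def2-TZVP//B3LYP-D3(BJ)/def2-SVP in the gas phase came out 6.4 kcal/mol too high.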